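`C[C:3](=[O:7])/[CH:5]=[C:2](/c1ccc(Cl)cc1)[CH3:9]`

Start with what is drawn and trust nothing else. C3 bears a methyl group and the carbonyl oxygen O7. C5 carries one hydrogen and joins C3 to C2. C2 bears a chlorophenyl ring and the methyl carbon C9, which holds H9. The step as drawn is `C[C:3](=[O:7])/[CH:5]=[C:2](/c1ccc(Cl)cc1)[CH3:9]>>C/[C:3]([OH:7])=[CH:5]/[C:2](c1ccc(Cl)cc1)=[CH2:9]`. As drawn, from left to right, this step is a [1,5] sigmatropic shift of hydrogen from a methyl group, cis to the carbonyl group, to the oxygen of an enone or enal, giving a dienol. On the right-hand side O7 holds the former H9, and C9 is a methylene end on C2. Read off the two sides, H9-O7 forms and H9-C9 breaks, C9-C2 rises to a double bond, C5-C3 rises to a double bond, C2-C5 drops to a single bond and C3-O7 drops to a single bond. The drawing shows which bonds differ between the two sides and says nothing about heights.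

What might one make of this from the structures alone? The forecaster reasoned that a strong carbon-hydrogen bond on a methyl group must stretch while the pi system reorganizes. It expected the barrier to come from that stretching. The forecaster argued that a dienol should be less stable than a conjugated ketone, so the transition state should sit late on the product side. It expected the breaking of H9-C9 to run ahead of the formation of H9-O7. It expected the whole shift to run in a single concerted stage.

Test each claim in turn, and fix the terms beforehand. What follows is electronic energy at B3LYP-D3(BJ)/def2-SVP in the gas phase, with each barrier counted from the minimum at the reactant end of the path, wherever nothing else is named. By bond order is meant the Wiberg bond order in the IAO basis.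

Take H9 between C9 and O7: how far is it from each? Once 2% of the stretch of the path in which the bonds change lies behind, the electronic energy at B3LYP-D3(BJ)/def2-SVP in the gas phase has come to 9.8 kcal/mol above the minimum at the reactant end of the path; H9-O7 measures 1.80 Å (bond order 0.05), H9-C9 measures 1.10 Å (0.87).

Where, then, does the transition state lie? 42% of the stretch of the path in which the bonds change lies before the transition state.

How high is the climb to that point? The calculation gives a barrier of 28.5 kcal/mol in electronic energy above the minimum at the reactant end of the path at ωB97M-V/def2-TZVP//B3LYP-D3(BJ)/def2-SVP in the gas phase. Beside it stands a barrier of 26.1 kcal/mol in electronic energy above the minimum at the reactant end of the path at B3LYP-D3(BJ)/def2-SVP in the gas phase. The blind forecast of 42.0 kcal/mol for the barrier in electronic energy above the minimum at the reactant end of the path at B3LYP-D3(BJ)/def2-SVP in the gas phase turned out 15.9 kcal/mol too high.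

And H9-C9 against H9-O7: does either change sooner? H9-C9 reaches half of its change at 40% of the stretch of the path in which the bonds change, and H9-O7 reaches half of its change at 42% of that stretch. At the transition state, H9-C9 and H9-O7 are about equally far along. As to the sequence, the blind forecast that H9-C9 would change before H9-O7 along the path stays open: the calculation does not settle it.

How far along is the transition state? The blind forecast that the transition state would be late does not hold: early or late is judged here by the bond orders: on average the two forming and breaking bonds have come 53% of their way at the transition state (early under 40%, late over 60%), which makes it central; the place on the way, in per cent of the stretch, is a second measure. The blind forecast that the path would run in one stage holds: along the path the bonds change in one stage.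

How far from C9 does H9 stand at the far side of the stretch? Once 98% of the stretch of the path in which the bonds change lies behind, the electronic energy at B3LYP-D3(BJ)/def2-SVP in the gas phase has come to 14.1 kcal/mol above the minimum at the reactant end of the path; H9-O7 measures 0.98 Å (bond order 0.77), H9-C9 measures 1.90 Å (0.07). At 98% of that stretch the path is not yet at its end: the energy there lies 3.7 kcal/mol above the minimum at the product end of the path. The step carries a 10.4 kcal/mol reaction energy in electronic energy between the minima at the two ends of the path at B3LYP-D3(BJ)/def2-SVP in the gas phase.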